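Looking at `CO[C:8](=[CH2:2])[CH2:1][N+:5](C)(C)[CH-:7][C:9](=O)OC>>CO[C:8]([CH2:2][C@H:7]([N:5](C)C)[C:9](=O)OC)=[CH2:1]`, which bonds have to change, and what barrier does the calculation give for this step?

The bond C2-C7 has to be made and the bond C1-N5 has to be broken. As drawn, from left to right, this step is a [2,3]-sigmatropic rearrangement of an allylic sulfonium or ammonium ylide.

The reactant is one neutral molecule that carries two opposite formal charges. N5 holds the positive charge and bears two methyl groups, C1 and C7. C7 holds the negative charge and bears one hydrogen and the ester group, attached through C9. From N5 the chain runs through the methylene C1 to C8, which bears a methoxy group and is double-bonded to the terminal methylene C2. The five atoms C7, N5, C1, C8 and C2 thus form an open chain with C2 and C7 at its two ends.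

In the product, C2-C7 is the new bond, and C7 is a neutral stereocentre bearing hydrogen, the ester group, the dimethylamino nitrogen N5 and C2. C8-C1 rises to a double bond, which makes C1 the terminal methylene, and C2-C8 drops to a single bond. Both formal charges are gone.

Both barriers are electronic energies in the gas phase, counted from the reactant at its lowest located minimum, on geometries from B3LYP-D3(BJ)/def2-SVP. 8.1 kcal/mol at B3LYP-D3(BJ)/def2-SVP, 16.6 kcal/mol at ωB97M-V/def2-TZVP: this step's barrier moves by +8.5 kcal/mol between the two. In its class, 67 steps computed alike, the same change comes to +6.1 kcal/mol in the median and to between +4.2 kcal/mol and +8.8 kcal/mol in eight of ten: this step lies inside that span. A next step of this class computed alike: its barrier at B3LYP-D3(BJ)/def2-SVP plus the class's median, give or take 2.7 kcal/mol, is what to expect at ωB97M-V/def2-TZVP: it held in eight of ten or more of these steps. By themselves this step's two barriers differ by 8.5 kcal/mol; once the median is added the distance is 2.4 kcal/mol (the sum: 14.2 kcal/mol): within the allowance. This step is one of the 67 steps counted.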